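Two reactions stand side by side, the ethyl member `CCO[C:7](=[O:6])[N:9](C)[Si:4](C)(C)C>>CCO/[C:7]([O:6][Si:4](C)(C)C)=[N:9]\C` and the methoxymethyl member `COCO[C:7](=[O:6])[N:9](C)[Si:4](C)(C)C>>COCO/[C:7]([O:6][Si:4](C)(C)C)=[N:9]\C`.

Taken from left to right as drawn, the one reaction is a 1,3-shift of a silyl group from nitrogen to oxygen and so is the other.

The two structures differ in a single group, which stands on the oxygen singly bonded to C7: an ethyl group in the ethyl member, a methoxymethyl group in the methoxymethyl member. On the left-hand side of both reactions, C7 carries that oxygen, a double bond to O6 and a single bond to N9, and N9 bears a methyl group and the trimethylsilyl group, attached through Si4. On the right-hand side of both, the trimethylsilyl group stands on O6. The new bond is Si4-O6, and Si4-N9 is lost. N9-C7 rises to a double bond, and C7-O6 drops to a single bond. The varied group is attached through a methylene carbon, which bears a methyl group in the ethyl member and a methoxy group in the methoxymethyl member. On both sides of each reaction, that methylene carbon stands two bonds from C7, three bonds from N9 and from O6, and four bonds from Si4.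

Either member's reaction energy is a difference between the reactant and the product, each at its lowest located minimum: right-hand side less left-hand side; which member has the lower, that is the more negative, reaction energy is said only for differences above 1.0 kcal/mol; the same structures, those optimised at B3LYP-D3(BJ)/def2-SVP, are used at both levels; gas phase and electronic energy are common to the four reaction energies.

At B3LYP-D3(BJ)/def2-SVP, 11.7 kcal/mol is computed as the reaction energy of the ethyl member, 10.6 kcal/mol as that of the methoxymethyl member; the two differ by 1.1 kcal/mol, with the methoxymethyl member the lower.

At ωB97M-V/def2-TZVP the ethyl member shows a reaction energy of 9.8 kcal/mol, the methoxymethyl member one of 9.5 kcal/mol: a difference of 0.3 kcal/mol, too close to call.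

The difference, the methoxymethyl member's reaction energy less the ethyl member's, is itself a reaction energy: that of a formal exchange, the methoxymethyl member's reaction run forwards and the ethyl member's run backwards.

From B3LYP-D3(BJ)/def2-SVP to ωB97M-V/def2-TZVP, -1.9 kcal/mol is the shift of the ethyl member's reaction energy and -1.1 kcal/mol that of the methoxymethyl member's; the difference was -1.1 kcal/mol and becomes -0.3 kcal/mol: a change of 0.8 kcal/mol.

In this class, where 244 pairs of 171 reactions are counted, a reaction energy shifts by 1.8 kcal/mol in the median, a difference by 0.4 kcal/mol (sizes only); eight in ten differences change by 0.8 kcal/mol at most; ranking is possible at B3LYP-D3(BJ)/def2-SVP for 119 pairs: at ωB97M-V/def2-TZVP the ranking comes out the same in 87, opposite in 1, too close to call in 31; that count includes this pair.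

On a further pair from this class, carry the difference at B3LYP-D3(BJ)/def2-SVP over unchanged; eight times out of ten the difference at ωB97M-V/def2-TZVP lies within 0.8 kcal/mol of that; of the 119 ranked pairs the ranking survives in 87; for a single reaction energy the median shift is 1.8 kcal/mol, two times the difference's 0.4 kcal/mol or more; what is measured is the change of level, not the error of either level.

The rule, applied to this pair, misses by 0.8 kcal/mol, within the 0.8 kcal/mol allowed; the ranking that can be given at B3LYP-D3(BJ)/def2-SVP, with the methoxymethyl member lower, is too close to call at ωB97M-V/def2-TZVP.

How often such an estimate holds was counted on some computed cases of the class; for further cases it may hold less often.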